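In `C/[CH:5]=[N+:9](/C)[O-:6].FC(F)(F)[C:1]#[CH:3]>>C[C@H:5]1[N:9](C)[O:6][C:1](C(F)(F)F)=[CH:3]1`, C5-C3 and O6-C1 have to be made: what else changes at the labelled atoms, and what does the barrier come to?

The step drawn here, read from left to right, is a 1,3-dipolar cycloaddition of a nitrone to an alkyne. Two bonds form, C5-C3 and O6-C1, and no bond breaks outright. C5-N9 drops to a single bond, and C3-C1 drops to a double bond.

Now look at what each molecule brings. The nitrone supplies the three atoms C5, N9 and O6. C5 carries a hydrogen and a methyl group and is double-bonded to N9. N9 carries a second methyl group and the formal positive charge, and its single bond runs to O6, which carries the formal negative charge. The alkyne supplies the two atoms C3 and C1, joined by a triple bond. C3 is the terminal carbon and carries a hydrogen, while C1 carries the trifluoromethyl group.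

The two ends of the alkyne differ, and the drawing pairs them with the nitrone in one way: C5 joins the hydrogen-bearing C3, and O6 joins C1, the carbon with the trifluoromethyl group. At the saddle point the reacting atoms form a ring of five atoms.

The product is neutral and holds a new five-membered ring, closed by the two new bonds, with its one double bond between C3 and C1. C5 now bears four different groups and is a stereocentre, drawn in one configuration. O6 now bears N9 and C1.

Counted from the separated molecules: electronic energies, gas phase, geometries from B3LYP-D3(BJ)/def2-SVP throughout. 11.6 kcal/mol at B3LYP/def2-SVP, 5.0 kcal/mol at B3LYP-D3(BJ)/def2-SVP: this step's barrier moves by -6.6 kcal/mol between the two. For that change the class's median is -7.7 kcal/mol over 194 steps computed alike; eight of ten lie between -9.1 kcal/mol and -6.1 kcal/mol; this step lies inside that span. What to allow for on a next step of this class computed alike: 1.6 kcal/mol around the barrier at B3LYP/def2-SVP with the class's median added, as in eight of ten or more of these steps. This step's own sum, 3.9 kcal/mol, misses its barrier at B3LYP-D3(BJ)/def2-SVP by 1.1 kcal/mol: within the allowance.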